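Let us start with what the board shows. The dipole is `CC/[CH:8]=[N+:5](/C)[O-:4]`: C8 carries an ethyl group and a hydrogen, N5 carries a methyl group, and O4 bears the formal negative charge. One alkene partner is `COC(=O)[CH:7]=[CH2:1]`, with a methoxycarbonyl group on C7 and a bare methylene end at C1. The other is `CCC[CH:7]=[CH2:1]`, with a propyl group on C7 and the same methylene end. In both, as drawn in `CC/[CH:8]=[N+:5](/C)[O-:4].COC(=O)[CH:7]=[CH2:1]>>CC[C@@H:8]1[N:5](C)[O:4][C@H:7](C(=O)OC)[CH2:1]1`, C8-C1 forms and O4-C7 forms, and a ring of five atoms closes. The one change sits directly on C7, an atom that gains a bond.

From the structures alone the forecaster reasoned that the ester group should pull down the empty orbital of the alkene and polarise the double bond. It reasoned that C1 would become the electrophilic site, ready for C8. The propyl chain would slightly raise that orbital and should offer no conjugative help. The forecaster expected the methoxycarbonyl member to have the lower barrier. It guessed a definite size for the gap as well.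

What follows is electronic energy at ωB97M-V/def2-TZVP on geometries from B3LYP-D3(BJ)/def2-SVP in the gas phase, with each barrier counted from the separated molecules, wherever nothing else is named. The blind forecast that the methoxycarbonyl member would have the lower barrier holds: the barrier in electronic energy above the separated molecules at ωB97M-V/def2-TZVP//B3LYP-D3(BJ)/def2-SVP in the gas phase for the propyl member, 13.3 kcal/mol, is higher than that for the methoxycarbonyl member, 9.7 kcal/mol. On the size of that gap, the blind forecast of 4.0 kcal/mol for the gap by which the methoxycarbonyl member would lie below the other, both barriers taken in electronic energy above the separated molecules at ωB97M-V/def2-TZVP//B3LYP-D3(BJ)/def2-SVP in the gas phase, came out 0.4 kcal/mol too large, which counts as a hit. Between the two members, the barrier in electronic energy above the separated molecules at ωB97M-V/def2-TZVP//B3LYP-D3(BJ)/def2-SVP in the gas phase of the propyl member lies 3.6 kcal/mol above that of the methoxycarbonyl member.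

Before we open the two transition states, a note on terms: charges are IAO charges and bond orders are Wiberg bond orders in the IAO basis, at B3LYP-D3(BJ)/def2-SVP. The transition state is early in both members. We go now to the bond on the carbon that carries the change. O4-C7 at the transition state of the propyl member, 2.17 Å, is shorter than that bond at the transition state of the methoxycarbonyl member, 2.23 Å. Then the bond at the methylene end: C8-C1 at the transition state of the propyl member, 2.17 Å, is longer than that bond at the transition state of the methoxycarbonyl member, 2.06 Å. Inside the methoxycarbonyl member, at the transition state of the methoxycarbonyl member, C8-C1 is further along than O4-C7.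

Next come the charges, starting from C7: the charge on C7 at the transition state of the propyl member, -0.07 e, is more positive than that at the transition state of the methoxycarbonyl member, -0.16 e. Its bonding partner is O4, where the charge on O4 at the transition state of the propyl member, -0.46 e, is more negative than that at the transition state of the methoxycarbonyl member, -0.42 e. At the other bond, the charge on C1 at the transition state of the propyl member, -0.33 e, is more negative than that at the transition state of the methoxycarbonyl member, -0.29 e; the charge on C8 at the transition state of the methoxycarbonyl member, -0.02 e, and that at the transition state of the propyl member, -0.03 e, are about the same.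

Where does the step end? The reaction energy in electronic energy between the separate, relaxed molecules of the two sides at ωB97M-V/def2-TZVP//B3LYP-D3(BJ)/def2-SVP in the gas phase for the methoxycarbonyl member, -30.1 kcal/mol, is higher than that for the propyl member, -33.6 kcal/mol. On the same board we can write a second pair of barriers: the barrier in electronic energy above the separated molecules at B3LYP-D3(BJ)/def2-SVP in the gas phase for the methoxycarbonyl member, 3.2 kcal/mol, is lower than that for the propyl member, 8.2 kcal/mol.

Does the O4-C7 distance go along with the barrier in this pair?

In this pair the lower barrier in electronic energy above the separated molecules at ωB97M-V/def2-TZVP//B3LYP-D3(BJ)/def2-SVP in the gas phase goes with the longer O4-C7 distance at the transition state.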